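`[H]/[N:3]=[C:7](\C)O.CC[NH:1][OH:5]`

Six atoms make up the ring at the saddle point: C7, H1, N1, O5, H5 and N3. That ring is where all the bond changes of this step take place. I read the step as a transfer of two hydrogens from one molecule to the other. The giver is `CC[NH:1][OH:5]`, with an ethyl group and H1 on N1, and H5 on O5. The taker is `[H]/[N:3]=[C:7](\C)O`, with N3 double-bonded to C7, and C7 carrying a methyl group and a hydroxyl group.

H1-N1 breaks and C7-H1 forms, so H1 passes from nitrogen to carbon. H5-O5 breaks and N3-H5 forms, so H5 passes from oxygen to nitrogen. N1-O5 rises to a double bond, and C7-N3 drops to a single bond. Out come `CC[N:1]=[O:5]` and `C[CH:7]([NH2:3])O`. In the second of these, C7 holds the former H1, the methyl group, the hydroxyl group and N3, and N3 holds the former H5.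

The saddle point and the minima on both sides were optimised at B3LYP-D3(BJ)/def2-SVP. Every other level named here is a single point on those geometries: the atoms stay where they are, and only the energy is worked out anew.

Two questions are open for a chemist reading this result. How high is the pass for this double transfer? And what does each level give for the pass and for the balance between the two sides?

What follows is electronic energy at B3LYP-D3(BJ)/def2-SVP in the gas phase wherever nothing else is named, with each barrier counted from the separated molecules. The calculation gives the step a barrier of 30.3 kcal/mol in electronic energy above the separated molecules at B3LYP-D3(BJ)/def2-SVP in the gas phase. The balance of the step appears as a reaction energy in electronic energy between the separate, relaxed molecules of the two sides at B3LYP-D3(BJ)/def2-SVP in the gas phase that comes to 18.2 kcal/mol.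

Next comes M06-2X/def2-TZVP. This single point yields a barrier of 45.4 kcal/mol in electronic energy above the separated molecules at M06-2X/def2-TZVP//B3LYP-D3(BJ)/def2-SVP in the gas phase. For the balance, the computed value is a reaction energy in electronic energy between the separate, relaxed molecules of the two sides at M06-2X/def2-TZVP//B3LYP-D3(BJ)/def2-SVP in the gas phase that comes to 19.7 kcal/mol. Set against B3LYP-D3(BJ)/def2-SVP, M06-2X/def2-TZVP//B3LYP-D3(BJ)/def2-SVP raises the barrier, counted from the separated molecules, by 15.2 kcal/mol, both in electronic energy in the gas phase.

One further single point remains. Here the step has a barrier of 45.3 kcal/mol in electronic energy above the separated molecules at ωB97M-V/def2-TZVP//B3LYP-D3(BJ)/def2-SVP in the gas phase. Its balance appears as a reaction energy in electronic energy between the separate, relaxed molecules of the two sides at ωB97M-V/def2-TZVP//B3LYP-D3(BJ)/def2-SVP in the gas phase that comes to 18.8 kcal/mol. Set against B3LYP-D3(BJ)/def2-SVP, ωB97M-V/def2-TZVP//B3LYP-D3(BJ)/def2-SVP raises the barrier, counted from the separated molecules, by 15.0 kcal/mol, both in electronic energy in the gas phase.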